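The azide `COC(=O)C[N:1]=[N+:2]=[N-:7]` is a chain of three nitrogens, N1, N2 and N7, with the formal positive charge on N2 and the formal negative charge on N7. N1 carries a methylene group, and that methylene group is joined to the carbonyl carbon of a methyl ester. N7 carries no substituent. The alkene `[CH2:3]=[CH:5]C(=O)NC` has two unlike carbons: C3 is a methylene end with two hydrogens, and C5 bears one hydrogen and the carbonyl carbon of a methylamide group. The two ends of the azide chain and the two alkene carbons are the atoms that must meet. The reaction as drawn is `COC(=O)C[N:1]=[N+:2]=[N-:7].CNC(=O)[CH:5]=[CH2:3]>>CNC(=O)[C@@H:5]1[N:7]=[N:2][N:1](CC(=O)OC)[CH2:3]1`. As drawn, from left to right, this step is a 1,3-dipolar cycloaddition of an azide to an alkene. Two new bonds form, N1-C3 and N7-C5. C3-C5 drops to a single bond, and N1-N2 drops to a single bond as well. N2 and N7 stand doubly bonded in the drawn product. The product `CNC(=O)[C@H:5]1[CH2:3][N:1](CC(=O)OC)[N:2]=[N:7]1` contains a five-membered ring. In that ring the methylene group with the ester stands on N1, the methylamide group stands on C5 next to N7, and C3 lies between N1 and C5.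

Unless the sentence names something else, read every energy as electronic energy at B3LYP-D3(BJ)/def2-SVP in the gas phase and every barrier as measured from the complex of the two partners. Bond orders are Wiberg bond orders in the IAO basis. The atoms to look at along the path are N1 with C3 and N7 with C5. 26% of the way along the stretch of the path in which the bonds change, the electronic energy at B3LYP-D3(BJ)/def2-SVP in the gas phase lies 13.9 kcal/mol above the complex of the two partners; N1-C3 measures 2.27 Å (bond order 0.18), N7-C5 measures 2.46 Å (0.12). Where does the transition state lie? 45% of the stretch of the path in which the bonds change lies before the transition state. What do N1-C3 and N7-C5 measure at the transition state? 45% of the way along the stretch of the path in which the bonds change, the electronic energy at B3LYP-D3(BJ)/def2-SVP in the gas phase lies 17.3 kcal/mol above the complex of the two partners; N1-C3 measures 2.05 Å (bond order 0.39), N7-C5 measures 2.25 Å (0.31). The reacting atoms there form a ring of five atoms, and the shape is s-cis: the oxygen of the carbonyl group on C5 stands on the same side of its bond to C5 as the double bond C3-C5. How high is the transition state? The calculation finds a 17.3 kcal/mol barrier above the complex of the two partners, in electronic energy at B3LYP-D3(BJ)/def2-SVP in the gas phase, and beside it a 20.8 kcal/mol barrier above the complex of the two partners, in electronic energy at ωB97M-V/def2-TZVP//B3LYP-D3(BJ)/def2-SVP in the gas phase. How far have the two forming bonds come at the transition state? At the transition state the two forming bonds stand, on average, at 36% of their change in bond order; under 40% counts as early and over 60% as late, so it is early; the per cent of the stretch measures something else, the place on the way. The path has a single stage.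

On the other side of the transition state the atoms to look at are again N1, C3, N7 and C5. 98% of the way along the stretch of the path in which the bonds change, the electronic energy at B3LYP-D3(BJ)/def2-SVP in the gas phase lies 14.3 kcal/mol below the complex of the two partners; N1-C3 measures 1.51 Å (bond order 0.94), N7-C5 measures 1.64 Å (0.89). The point at 98% of that stretch is not the path's end: its energy stands 8.2 kcal/mol above the minimum at the product end of the path. The step has a reaction energy that comes to -22.5 kcal/mol between the minima at the two ends of the path, in electronic energy at B3LYP-D3(BJ)/def2-SVP in the gas phase.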